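`C[C:6]#[N+:7][O-:2].C[C:8](C(F)(F)F)=[O:3]`

The question is which bonds change in the step below and how its barrier is to be read. A methyl group sits on C6 of `C[C:6]#[N+:7][O-:2]`, and C6 is triple-bonded to N7, which bears O2. A methyl group and a trifluoromethyl group both sit on C8 of `C[C:8](C(F)(F)F)=[O:3]`, the carbonyl carbon, whose oxygen is O3. The step as drawn is `C[C:6]#[N+:7][O-:2].C[C:8](C(F)(F)F)=[O:3]>>C[C:6]1=[N:7][O:2][C@@:8](C)(C(F)(F)F)[O:3]1`. The step drawn here, read from left to right, is a 1,3-dipolar cycloaddition of a nitrile oxide to a carbonyl group.

In the nitrile oxide the reacting atoms are the chain C6, N7 and O2. N7 carries a formal positive charge and O2 a formal negative charge, and C6 bears no hydrogen, only its methyl group. In the ketone the reacting atoms are the two ends of the carbonyl group, C8 and O3. C8 bears no hydrogen either: besides O3 it holds the two carbon groups. The three fluorine atoms are not reacting atoms, and no bond of the trifluoromethyl group or of either methyl group changes in the step.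

Two bonds form. C6-O3 joins the end carbon of the chain to the carbonyl oxygen, and O2-C8 joins the end oxygen of the chain to the carbonyl carbon. The pairing is carbon to oxygen at both ends: the two carbons stay unbonded to each other, and so do the two oxygens. O3-C8 drops to a single bond. C6-N7, a triple bond in the drawing of the nitrile oxide, stands as a double bond in the drawing of the product. The formal charges on N7 and O2 are absent from the product as drawn.

The product is a neutral five-membered ring, running C6, N7, O2, C8, O3 and back to C6. C6 now bears its methyl group, N7 and O3. C8 now bears its methyl group, its trifluoromethyl group, O2 and O3; these four different groups make it a stereocentre, drawn with one configuration.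

In this class two molecules meet at the saddle point; level, geometries and harmonic frequencies: B3LYP-D3(BJ)/def2-SVP; ideal gases, 298.15 K, 1 atm each; barriers count from the separated molecules. The Gibbs free energy of activation is the electronic barrier plus the changes in zero-point energy and thermal enthalpy, plus the entropy term, which is minus the temperature times the change in entropy. 5.3 kcal/mol in electronic energy, 18.6 kcal/mol in free energy: a correction of +13.3 kcal/mol. The entropy term alone comes to +13.0 kcal/mol: at the saddle point two molecules move as one unit, and free motion has turned into vibration. Over 47 counted reactions of the class: a median of +13.7 kcal/mol, +12.7 kcal/mol to +14.8 kcal/mol for four in five; here it lies inside that range. Adding 13.7 kcal/mol to the electronic barrier of each of these reactions gave the one in free energy to within 1.1 kcal/mol in at least four cases in five: the margin to keep. For this reaction the sum is 19.0 kcal/mol, the computed barrier 18.6 kcal/mol: a gap of 0.4 kcal/mol, inside the margin.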